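`COC(=O)CC(C)(C)[C:6]#[CH:1].C[S:9][OH:2]>>COC(=O)CC(C)(C)/[CH:6]=[CH:1]/[S@@:9](C)=[O:2]`

`CC(C)(c1cccc(Cl)c1)[C:6]#[CH:1].C[S:9][OH:2]>>CC(C)(c1cccc(Cl)c1)/[CH:6]=[CH:1]/[S@:9](C)=[O:2]`

Read from left to right, both reactions drawn here are of one class: each is a syn addition of a sulfenic acid to an alkyne over five centres, giving the vinyl sulfoxide.

The (methoxycarbonyl)methyl member and the 3-chlorophenyl member start from the same small molecule, the sulfenic acid: sulfur S9 carries a methyl group and is bonded to oxygen O2, and O2 carries hydrogen H2. The alkyne is terminal in both. C1 is the end carbon with its own hydrogen, and C6 is the inner carbon, bonded to a carbon that bears two methyl groups. In both reactions two bonds form, C6-H2 and C1-S9, and one breaks, O2-H2. C6-C1 is drawn triple in the alkyne and double in the product, and S9-O2 is drawn single in the sulfenic acid and double in the product.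

The one change lies on the carbon with the two methyl groups, as its fourth substituent. In the (methoxycarbonyl)methyl member it is a methylene carrying a methyl ester. In the 3-chlorophenyl member it is a benzene ring with chlorine meta to the point of attachment. Each group stands on the neighbour of C6, and neither stands on a reacting atom. Each product has the former H2 on C6 and S9 on C1, with O2 left on S9 as the sulfoxide oxygen. The sulfur and the carbon with the two methyl groups are drawn on opposite sides of the new alkene.

The barriers are given in electronic energy, all of them at B3LYP-D3(BJ)/def2-SVP; the geometries come from the gas phase for both media; either member's barrier starts from the separated molecules; a gap is called only where it is larger than 1.0 kcal/mol.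

For the (methoxycarbonyl)methyl member the barrier in the gas phase is 6.7 kcal/mol, for the 3-chlorophenyl member it is 8.5 kcal/mol: the two lie 1.8 kcal/mol apart, and the (methoxycarbonyl)methyl member has the lower barrier.

In a conductor-like polarizable continuum model of toluene, the (methoxycarbonyl)methyl member has a barrier of 8.9 kcal/mol and the 3-chlorophenyl member one of 10.1 kcal/mol: the two lie 1.2 kcal/mol apart, and the (methoxycarbonyl)methyl member has the lower barrier.

With the change of medium the (methoxycarbonyl)methyl member's barrier moves by +2.2 kcal/mol and the 3-chlorophenyl member's by +1.6 kcal/mol; with its sign, as the 3-chlorophenyl member's barrier less the (methoxycarbonyl)methyl member's, the gap reads +1.8 kcal/mol and then +1.2 kcal/mol: a move of 0.6 kcal/mol.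

Over 212 counted pairs, made of 169 reactions of this class, a single barrier moves by a median of 1.7 kcal/mol, the gap of a pair by a median of 0.2 kcal/mol, signs left aside; eight of ten gaps stay within 0.4 kcal/mol; of the 99 pairs whose gap is called in the gas phase, the order in the conductor-like model of toluene is the same in 94, the reverse in none and too close to call in 5; this pair is one of those counted.

If a further pair of this class is in question, the gap in the gas phase stands for the gap in the conductor-like model of toluene, give or take 0.4 kcal/mol in eight cases of ten; a barrier by itself moves by 1.7 kcal/mol in the median, at least twice as far as a gap (0.2 kcal/mol); none of these numbers says how accurate the continuum model is.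

Here the gap moves by 0.6 kcal/mol, which is beyond the allowance of 0.4 kcal/mol; the pair's order holds: the (methoxycarbonyl)methyl member has the lower barrier in the gas phase and in the conductor-like model of toluene.

How often such an estimate holds was counted on some computed cases of the class; for further cases it may hold less often.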